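`CC(C)(C(F)F)[c:4]1[n:9][s:8][c:7](=O)[o:2]1>>CC(C)(C(F)F)[C:4]#[N+:9][S-:8].O=[C:7]=[O:2]`

`CCC(=O)C(C)(C)[c:4]1[n:9][s:8][c:7](=O)[o:2]1>>CCC(=O)C(C)(C)[C:4]#[N+:9][S-:8].O=[C:7]=[O:2]`

Read from left to right, both reactions drawn here are of one class: each is a loss of carbon dioxide from a 1,3,4-oxathiazol-2-one to a nitrile sulfide.

Single change: the difluoromethyl member carries a difluoromethyl group where the propanoyl member carries a propanoyl group, and everything else in the two drawings is identical. Where it sits: each molecule has a carbon bearing two methyl groups, and that same carbon holds the changed group and the ring atom C4. The changed group is therefore on the neighbour of a reacting atom, and on no reacting atom itself. In the difluoromethyl member, the link to that carbon runs through the carbon with the two fluorines; in the propanoyl member, through the carbonyl carbon of the group. The ring has five atoms, C4, N9, S8, C7 and O2, with a carbonyl oxygen outside the ring on C7. The bond changes are the same in both reactions: C4-O2 breaks and S8-C7 breaks, and no new bond forms, so the ring opens into two fragments. C4-N9 is drawn as a triple bond in the product, and C7-O2 rises to a double bond. One product in both cases is carbon dioxide, built from C7, O2 and the carbonyl oxygen. The other is the chain of C4, N9 and S8, still attached to its substituted carbon and drawn with a positive charge on N9 and a negative charge on S8.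

All barriers here are electronic energies from one level, B3LYP-D3(BJ)/def2-SVP; no structure is optimised anew in the solvent model: the geometries are the gas-phase ones; a gap is called only where it is larger than 1.0 kcal/mol; both members' barriers are counted from the reactant at its lowest located minimum.

In the gas phase, the difluoromethyl member has a barrier of 32.9 kcal/mol and the propanoyl member one of 31.9 kcal/mol; the gap, 1.0 kcal/mol, is too close to call.

In a conductor-like polarizable continuum model of toluene the calculation gives 32.3 kcal/mol for the difluoromethyl member and 31.2 kcal/mol for the propanoyl member: the propanoyl member has the lower barrier, by 1.1 kcal/mol.

The change from the gas phase to the conductor-like model of toluene moves the difluoromethyl member's barrier by -0.6 kcal/mol and the propanoyl member's by -0.7 kcal/mol; the propanoyl member's barrier less the difluoromethyl member's makes a gap of -1.0 kcal/mol before the change and of -1.1 kcal/mol after, a move of 0.1 kcal/mol.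

Among 189 counted pairs that 157 reactions of the class form, the sizes of the moves have these medians: 0.5 kcal/mol for a barrier, 0.3 kcal/mol for a gap; for eight of ten gaps the move is 0.6 kcal/mol or less; among the 73 pairs with a called gap in the gas phase the order is the same in the conductor-like model of toluene for 63, the other way round for none and too close to call for 10; this pair is one of those counted.

Should a further pair of this class come up, the gap in the conductor-like model of toluene is usually found within 0.6 kcal/mol of the gap in the gas phase; a single barrier moves further, though by less than twice as much: 0.5 kcal/mol in the median against 0.3 kcal/mol; these numbers leave aside how near the continuum model comes to the truth.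

The gap of this pair moves by 0.1 kcal/mol, which lies within the 0.6 kcal/mol that covers eight cases of ten; in the gas phase the two are too close to call; in the conductor-like model of toluene the propanoyl member has the lower barrier.

How often such an estimate holds was counted on some computed cases of the class; for further cases it may hold less often.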